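Groups at the reacting atoms first, in `CC(C)(C)[C:7]1=[CH:4][C@:10]2(C(F)(F)F)[C:5](=O)[O:2][C@H:8]1[CH:1]=[CH:11]2>>O=[C:5]=[O:2].CC(C)(C)[c:7]1[cH:8][cH:1][cH:11][c:10](C(F)(F)F)[cH:4]1`: C10 carries the trifluoromethyl group, and C7 carries a tert-butyl group. The step drawn here, read from left to right, is a retro-Diels-Alder loss of carbon dioxide from the bicyclic adduct of a 2-pyrone and an alkyne. The reactant has C10 and C8 as its bridgeheads, linked by three bridges of two atoms each. One bridge is C4 and C7, joined by a double bond, with C4 on C10 and C7 on C8. A second is C11 and C1, joined by a double bond as well, with C11 on C10 and C1 on C8. The third is the lactone link: C5, the carbonyl carbon, sits on C10, and its ring oxygen O2 sits on C8, which bears one hydrogen. Each ring of the skeleton has six atoms. Two bonds break, C10-C5 and C8-O2, one at each end of the lactone bridge. That bridge departs as carbon dioxide: O2-C5 rises to a double bond, and C5 bears two oxygens and nothing else. New on the carbon side is a benzene ring of C7, C8, C1, C11, C10 and C4, in which C10 bears the trifluoromethyl group and two ring neighbours, C8 bears its hydrogen and two ring neighbours, and C4 stands between the two substituted carbons, which lie meta to each other. Geometries from B3LYP-D3(BJ)/def2-SVP; on them electronic energies in the gas phase, barriers from the reactant at its lowest located minimum. This step's barrier is 15.3 kcal/mol at B3LYP-D3(BJ)/def2-SVP and 13.8 kcal/mol at B3LYP-D3(BJ)/def2-TZVP: it moves by -1.5 kcal/mol. Over 357 steps of the class, computed alike, that change has a median of -1.6 kcal/mol; its middle eight tenths run from -2.0 kcal/mol to -1.3 kcal/mol: this step lies inside that span. What to allow for on a next step of this class computed alike: 0.4 kcal/mol around the barrier at B3LYP-D3(BJ)/def2-SVP with the class's median added, as in eight of ten or more of these steps. If nothing is added, this step's barrier at B3LYP-D3(BJ)/def2-SVP is 1.5 kcal/mol off the one at B3LYP-D3(BJ)/def2-TZVP; with the median added the sum reads 13.7 kcal/mol and misses by 0.1 kcal/mol: within the allowance. This step is one of the 357 steps counted.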